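`C[C:9]([O:2]/[C:1](O)=N\O)=[CH2:3]`

In the reactant, C1 carries a hydroxyl group and a hydroxyimino group and is bonded to O2. O2 sits on C9, which also bears a methyl group and a double bond to the methylene end C3. The step as drawn is `C[C:9]([O:2]/[C:1](O)=N\O)=[CH2:3]>>C[C:9](=[O:2])[CH2:3]/[C:1](O)=N\O`. C1-C3 forms and C1-O2 breaks in the same step. C9-O2 rises to a double bond, and C9-C3 drops to a single bond. C1 keeps its hydroxyl and hydroxyimino groups, and C9 keeps its methyl group.

From the structures one would expect a formal shift of C1 from O2 to C3 across the enol fragment, through a cyclic arrangement of four atoms. The forecaster reasoned that this arrangement could be no smooth pericyclic process of the favourable kind. Strong polarization should therefore make the barrier high. The hydroxyl and hydroxyimino groups on C1 should soften it somewhat by stabilizing positive character at C1 as C1-O2 stretches. The forecaster argued that the new carbon-carbon bond and the ketone would pull the transition state toward the reactant side, and that the four-atom arrangement would keep it near the middle. The forecaster expected C1-O2 to stretch and largely break before C1 swings over to C3. It reasoned that this would make two stages through one transition state.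

For the numbers along the path, the level is B3LYP-D3(BJ)/def2-SVP in the gas phase and the energies are given in electronic energy, unless something else is named; a barrier is counted from the minimum at the reactant end of the path. By bond order is meant the Wiberg bond order in the IAO basis. The pair of bonds to watch is C1-C3 and C1-O2. 4% into the stretch of the path in which the bonds change, the electronic energy at B3LYP-D3(BJ)/def2-SVP in the gas phase stands at 26.9 kcal/mol above the minimum at the reactant end of the path; C1-C3 is 2.25 Å long (bond order 0.06), C1-O2 is 1.41 Å long (0.95).

Where does the transition state lie? The transition state lies at 43% of the stretch of the path in which the bonds change. The blind forecast that the transition state would be central holds: judged by how far the bond changes have come, the transition state is central. At that saddle point the calculation gives a barrier of 58.4 kcal/mol in electronic energy above the minimum at the reactant end of the path at B3LYP-D3(BJ)/def2-SVP in the gas phase. The same saddle point carries a barrier of 57.3 kcal/mol in electronic energy above the minimum at the reactant end of the path at ωB97M-V/def2-TZVP//B3LYP-D3(BJ)/def2-SVP in the gas phase. As to the height, the blind forecast of 36.0 kcal/mol for the barrier in electronic energy above the minimum at the reactant end of the path at B3LYP-D3(BJ)/def2-SVP in the gas phase was 22.4 kcal/mol too low. On the sequence of the two bond changes, the blind forecast that C1-O2 would change before C1-C3 along the path stays open: the calculation does not settle it. The forecast that the path would run in two stages does not hold: the path has a single stage.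

Attention returns to C1-C3 and C1-O2. 95% into the stretch of the path in which the bonds change, the electronic energy at B3LYP-D3(BJ)/def2-SVP in the gas phase stands at 12.6 kcal/mol above the minimum at the reactant end of the path; C1-C3 is 1.58 Å long (bond order 0.94), C1-O2 is 2.07 Å long (0.08). The point at 95% of that stretch is not the path's end: its energy stands 32.4 kcal/mol above the minimum at the product end of the path. The calculation gives a reaction energy of -19.8 kcal/mol in electronic energy between the minima at the two ends of the path at B3LYP-D3(BJ)/def2-SVP in the gas phase.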